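Question: for the fragmentation `C[CH:6]([NH2:9])[CH2:3][N:1]=O>>C[CH:6]=[CH2:3].O=[N:1][NH2:9]`, which bonds change, what does the transition state look like, and how high is the barrier?

Read the reactant `C[CH:6]([NH2:9])[CH2:3][N:1]=O` as drawn. C6 carries a methyl group, a hydrogen and the amino nitrogen N9. Its neighbour C3 is a methylene carbon that carries the nitroso nitrogen N1, and N1 is doubly bonded to oxygen. The products are propene, `C[CH:6]=[CH2:3]`, and `O=[N:1][NH2:9]`, in which N9 and N1 are bonded to each other. Setting the two sides next to each other gives the list of changes. N9-N1 forms. C6-N9 breaks. C3-N1 breaks. C6-C3 rises to a double bond. The four reacting atoms C6, C3, N1 and N9 make up a ring of four atoms at the saddle point.

What would one say from the structures alone? The forecaster reasoned that exchanging two sigma bonds within a four-centre array is disfavoured by orbital symmetry, so it expected a high barrier. It thought that two features should soften this. The forecaster pictured the lone pair on N9 as a nucleophile and the nitroso nitrogen as an electrophile, so that their contact should be attractive. The forecaster also argued that the methyl group on C6 should stabilise positive charge at that carbon as its bond to nitrogen lengthens. For the geometry, the forecaster expected C3-N1 to be stretched well past a single bond, because it thought the nitroso fragment would leave with the electron density it needs in place. It expected N9-N1 to be only partly made. From these two lengths the forecaster concluded that C3-N1 would be the bond further along.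

Now the geometry of the saddle point. The calculation places N9-N1 measuring 1.85 Å at the transition state. On this forming bond: the forecast of 1.95 Å for N9-N1 is 0.10 Å longer than the calculated value and counts as a hit. For the two breaking bonds the calculation finds that C3-N1 at the transition state, 2.07 Å, is longer than C6-N9, 2.00 Å. On the bond to the nitroso nitrogen: the blind forecast of 2.15 Å for C3-N1 at the transition state is 0.08 Å longer than the calculated value and counts as a hit.

How far has each bond changed there? A convention is needed for this question: by bond order is meant the Wiberg bond order in the IAO basis, by charge the IAO charge, at B3LYP-D3(BJ)/def2-SVP on the data set's geometries. On the forming bond, N9-N1 has made 50% of its change in bond order at the transition state. On the breaking bonds, C6-N9 has made 60% of its change in bond order, and C3-N1 has made 57% of its change in bond order. The carbon-carbon bond of the future propene shows a C6-C3 bond order of 1.35. The calculation also gives a synchronicity of 0.95 at the transition state. On the comparison of the two bonds at N1: the blind forecast that C3-N1 would be further along than N9-N1 at the transition state has the numbers leaning in its favour: they put C3-N1 ahead, though not by enough on every measure for a firm call. On where the saddle point stands between the two sides: the transition state is central.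

Does positive charge sit on the carbon that bears the methyl group? The calculation gives C6 with a charge of 0.04 e at the transition state and C3 with a charge of -0.35 e.

Last, the energies, with their convention: barriers are counted from the reactant as the data set optimised it on its own; unless something else is named they are given in electronic energy, in the gas phase, at B3LYP-D3/TZVP. The saddle point and the energies, at B3LYP-D3/TZVP, come from the RGD1 data set, which assigned the saddle point to this reaction with a trained classifier and reports no path followed from it at a DFT level; ours, on the data set's geometries, are the bond orders and charges, at B3LYP-D3(BJ)/def2-SVP. The calculation gives a 59.0 kcal/mol barrier in electronic energy at B3LYP-D3/TZVP in the gas phase (above the reactant as the data set optimised it on its own). On the height of the barrier: the blind forecast of 46.0 kcal/mol for the barrier in electronic energy at B3LYP-D3/TZVP in the gas phase (above the reactant as the data set optimised it on its own) lies 13.0 kcal/mol under the calculated value. Comparing the two sides, the calculation gives a reaction energy of 10.4 kcal/mol in electronic energy at B3LYP-D3/TZVP in the gas phase (between the molecules of the two sides, each as the data set optimised it on its own). For the back reaction, in which propene and the nitrogen-nitrogen bonded product combine, the calculation gives a reverse barrier in electronic energy at B3LYP-D3/TZVP in the gas phase (above the separate products, each as the data set optimised it on its own) that comes to 48.6 kcal/mol.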